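The question: in the step `N#C[C@@:11]12[CH:5]=[CH:3][C@@H:8]([CH2:10][CH2:2]1)[C:7]([N+](=O)[O-])=[C:6]2C(F)(F)F>>N#C[c:11]1[cH:5][cH:3][cH:8][c:7]([N+](=O)[O-])[c:6]1C(F)(F)F.[CH2:10]=[CH2:2]`, what stands on each side, and which bonds change?

On the reactant side, bridgehead C11 carries the cyano group and bridgehead C8 a hydrogen; next to them, C6 bears the trifluoromethyl group and C7 the nitro group.

The step drawn here, read from left to right, is a retro-Diels-Alder loss of an alkene from a bicyclooctadiene to an arene.

The reactant is one bicyclic molecule in which three bridges of two carbons each run between C11 and C8: C5 and C3 joined by a double bond, C6 and C7 joined by a double bond, and the saturated bridge of the two methylene carbons C2 and C10. Both bridgeheads are drawn as stereocentres. The product side holds two molecules. One is ethene, made of C10 and C2. The other is the arene, a benzene ring of C11, C5, C3, C8, C7 and C6, with its cyano, trifluoromethyl and nitro groups on the three neighbouring ring atoms C11, C6 and C7 and a hydrogen on each of C5, C3 and C8. Neither C11 nor C8 is a stereocentre there. Two bonds break, C11-C2 and C8-C10, and each of them runs from a bridgehead to a methylene carbon. No new bond joins atoms that were apart in the reactant. C10-C2 rises to a double bond. The drawn double bonds C5-C3 and C7-C6 and the drawn single bonds C11-C5, C11-C6, C3-C8 and C8-C7 are ring bonds of the arene.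

The level is B3LYP-D3(BJ)/def2-SVP in the gas phase, for geometries and harmonic frequencies too; both reaction energies are differences between the separate, relaxed molecules of the two sides, product side less reactant side; the class is one in which one molecule becomes two; free energies are for ideal gases at 298.15 K, each species at 1 atm. A correction of -16.3 kcal/mol leads from this step's reaction energy of 1.0 kcal/mol in electronic energy to -15.3 kcal/mol in free energy. The entropy term alone comes to -13.2 kcal/mol: two molecules move and turn freely where one did, and what was vibration is now free motion; beside the entropy term stands -3.1 kcal/mol of zero-point energy and thermal enthalpy. Leaving the class aside and counting all 8,144 computed steps in which one molecule becomes two, none larger than 24 non-hydrogen atoms, the correction has a median of -15.1 kcal/mol, and four in five lie between -17.1 kcal/mol and -13.3 kcal/mol; for a step whose class is not counted, that gives: electronic reaction energy less 15.1 kcal/mol, margin 2.0 kcal/mol. That margin comes from the steps counted, most of which lose a small molecule, and does not hold for every class: many steps that split a molecule take off about 18 kcal/mol. Counting this class alone, 149 steps give a median correction of -16.5 kcal/mol, four in five between -17.0 kcal/mol and -15.8 kcal/mol; the step told here stands inside that range. The reaction energy in free energy of a further step of this class is estimated by its electronic reaction energy less 16.5 kcal/mol, the margin being 0.7 kcal/mol (how far that range reaches from its median); neither margin says how accurate a reaction energy is at this level: each measures the spread of the correction. Here the rule by the count of molecules yields -14.1 kcal/mol and the calculation -15.3 kcal/mol: a gap of 1.2 kcal/mol, inside that rule's margin of 2.0 kcal/mol. With the class known, 1.0 kcal/mol less 16.5 kcal/mol comes to -15.5 kcal/mol, which leaves 0.2 kcal/mol to the computed -15.3 kcal/mol, inside the class's margin of 0.7 kcal/mol; the nearer estimate is the class's.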